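`C[C@@H:8]([C:7](c1ncco1)=[O:6])[Si:3](C)(C)C`

I start with what is drawn. C8 carries a methyl group, one hydrogen and a trimethylsilyl group attached through Si3. Next to it stands C7, the carbonyl carbon, which holds O6 and an oxazole ring. I write the step out: `C[C@@H:8]([C:7](c1ncco1)=[O:6])[Si:3](C)(C)C>>C/[CH:8]=[C:7](/c1ncco1)[O:6][Si:3](C)(C)C`. As drawn, from left to right, this step is a 1,3-shift of a silyl group from carbon to oxygen. I read the changes off the two sides. Si3-O6 forms and Si3-C8 breaks. C8-C7 rises to a double bond and C7-O6 drops to a single bond. Nothing enters and nothing leaves.

I have two questions: how far down the step goes, and how high the pass is. I take the forecaster's reasoning from the structures. The forecaster reasoned that a silicon-oxygen bond was far stronger than a silicon-carbon bond. The forecaster argued that the carbonyl given up would be repaid by a conjugated carbon-carbon double bond. The gain at silicon should outweigh the cost, and the step should run clearly downhill. For the pass, the forecaster pictured silicon bound to both ends at once and hypervalent. It judged that the oxazole ring, the methyl group and silicon's readiness to expand its coordination should ease the climb somewhat. It reasoned that a thermal shift with no base or nucleophile to assist should still be costly.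

Now I need numbers. The level is ωB97M-V/def2-TZVP//B3LYP-D3(BJ)/def2-SVP in the gas phase and the energies are given in electronic energy, unless something else is named; a barrier is counted from the reactant at its lowest located minimum. I go to the pass first. The calculation finds a barrier in electronic energy above the reactant at its lowest located minimum at ωB97M-V/def2-TZVP//B3LYP-D3(BJ)/def2-SVP in the gas phase that comes to 35.7 kcal/mol. The blind forecast of 33.0 kcal/mol for the barrier in electronic energy above the reactant at its lowest located minimum at ωB97M-V/def2-TZVP//B3LYP-D3(BJ)/def2-SVP in the gas phase was 2.7 kcal/mol too low.

I keep the same saddle point and change only the kind of energy. My first switch yields a barrier in electronic energy with zero-point energy above the reactant at its lowest located minimum at ωB97M-V/def2-TZVP//B3LYP-D3(BJ)/def2-SVP in the gas phase that comes to 34.6 kcal/mol. A second switch gives a barrier in enthalpy above the reactant at its lowest located minimum at ωB97M-V/def2-TZVP//B3LYP-D3(BJ)/def2-SVP in the gas phase that comes to 34.4 kcal/mol.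

The free energy of activation is the free-energy gap between the saddle point and the reactant, the quantity that governs the rate of the step. I write down a barrier in free energy (harmonic, 1 atm) above the reactant at its lowest located minimum at ωB97M-V/def2-TZVP//B3LYP-D3(BJ)/def2-SVP in the gas phase that comes to 34.8 kcal/mol. The treatment of the low modes is my next switch. It brings a barrier in free energy (low modes after Grimme, 1 atm) above the reactant at its lowest located minimum at ωB97M-V/def2-TZVP//B3LYP-D3(BJ)/def2-SVP in the gas phase that comes to 34.9 kcal/mol. Last comes the standard state, which I change for each treatment in turn. The harmonic treatment has a barrier in free energy (harmonic, 1 M) above the reactant at its lowest located minimum at ωB97M-V/def2-TZVP//B3LYP-D3(BJ)/def2-SVP in the gas phase that comes to 34.8 kcal/mol. The Grimme treatment has a barrier in free energy (low modes after Grimme, 1 M) above the reactant at its lowest located minimum at ωB97M-V/def2-TZVP//B3LYP-D3(BJ)/def2-SVP in the gas phase that comes to 34.9 kcal/mol.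

That settles the pass, so I turn to where the step leads. The path shows a -11.8 kcal/mol reaction energy in electronic energy between the minima at the two ends of the path at B3LYP-D3(BJ)/def2-SVP in the gas phase. The step has a -12.9 kcal/mol reaction energy in electronic energy between the minima at the two ends of the path at ωB97M-V/def2-TZVP//B3LYP-D3(BJ)/def2-SVP in the gas phase. I also note a -14.0 kcal/mol reaction energy in electronic energy between the separate, relaxed molecules of the two sides at ωB97M-V/def2-TZVP//B3LYP-D3(BJ)/def2-SVP in the gas phase. The blind forecast of -24.0 kcal/mol for the reaction energy in electronic energy between the separate, relaxed molecules of the two sides at ωB97M-V/def2-TZVP//B3LYP-D3(BJ)/def2-SVP in the gas phase was 10.0 kcal/mol too low.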